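Question: for the cleavage of `O=C1C[C@@H](O)N1` into `C=CO` and `N=C=O`, how far does the barrier move when the level of theory is changed while the structures stay as they were optimised?

Answer. The labelled reaction is `O=[C:1]1[NH:2][C@H:9](O)[CH2:5]1>>O[CH:9]=[CH2:5].O=[C:1]=[NH:2]`. The reactant is a four-membered ring made of C1, N2, C9 and C5. C1 carries the carbonyl oxygen and sits between the nitrogen N2 and the methylene carbon C5. C9 carries the hydroxyl group and a hydrogen, and it is bonded to both N2 and C5. N2 keeps its hydrogen throughout. To reach the two products, two opposite ring bonds have to go: C5-C1 breaks and C9-N2 breaks. The two ring bonds that remain hold the fragments: C9-C5 rises to a double bond in the enol, and N2-C1 rises to a double bond in the second product. At the saddle point the reacting atoms form a ring of four atoms.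

The saddle point and the minima on both sides of it were optimised at B3LYP-D3(BJ)/def2-SVP in the gas phase; every other level enters as a single point on those structures. Two things are open. Which way, and by how much, does each of the other three levels move the barrier? And how high is the barrier at each of them?

The convention comes before any energy: barriers are counted from the minimum at the reactant end of the path; unless something else is named they are given in electronic energy, in the gas phase, at B3LYP-D3(BJ)/def2-SVP.

The shifts are taken in the order of the level names, starting with the level that keeps the basis set. In electronic energy in the gas phase, the change from B3LYP-D3(BJ)/def2-SVP to B3LYP/def2-SVP//B3LYP-D3(BJ)/def2-SVP moves the barrier, counted from the minimum at the reactant end of the path, by 0.4 kcal/mol, which counts as about the same. Next comes a level with another basis set as well. In electronic energy in the gas phase, the change from B3LYP-D3(BJ)/def2-SVP to M06-2X/def2-TZVP//B3LYP-D3(BJ)/def2-SVP raises the barrier, counted from the minimum at the reactant end of the path, by 3.7 kcal/mol. For the third level the calculation gives a shift of its own. In electronic energy in the gas phase, the change from B3LYP-D3(BJ)/def2-SVP to ωB97M-V/def2-TZVP//B3LYP-D3(BJ)/def2-SVP raises the barrier, counted from the minimum at the reactant end of the path, by 3.6 kcal/mol.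

Now the barriers themselves, in the same order. The calculation gives a barrier of 41.4 kcal/mol in electronic energy above the minimum at the reactant end of the path at B3LYP-D3(BJ)/def2-SVP in the gas phase. Then it gives a barrier of 41.9 kcal/mol in electronic energy above the minimum at the reactant end of the path at B3LYP/def2-SVP//B3LYP-D3(BJ)/def2-SVP in the gas phase. The next single point yields a barrier of 45.2 kcal/mol in electronic energy above the minimum at the reactant end of the path at M06-2X/def2-TZVP//B3LYP-D3(BJ)/def2-SVP in the gas phase. The remaining single point yields a barrier of 45.0 kcal/mol in electronic energy above the minimum at the reactant end of the path at ωB97M-V/def2-TZVP//B3LYP-D3(BJ)/def2-SVP in the gas phase.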